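`c1cc([C@@H:8]2[CH:5]=[CH:9][CH2:2][N:6]=[N:4]2)co1>>c1cc(/[CH:8]=[CH:5]\[CH:9]=[CH2:2])co1.[N:4]#[N:6]`

`C1CCC([C@@H:8]2[CH:5]=[CH:9][CH2:2][N:6]=[N:4]2)C1>>C1CCC(/[CH:8]=[CH:5]\[CH:9]=[CH2:2])C1.[N:4]#[N:6]`

As drawn, from left to right, either reaction is a retro-Diels-Alder loss of dinitrogen from a 3,6-dihydropyridazine to a diene.

Same in both: the reactant has a six-membered ring of four carbons and two adjacent nitrogens. Walking round it gives C8, C5, C9, C2, N6, N4 and back to C8, with C5-C9 and N6-N4 drawn double. C2 is a methylene carbon with two hydrogens; C8 carries one hydrogen and the group that varies. Two bonds break, C8-N4 and C2-N6, and no pair of atoms that starts apart ends up joined. N6-N4 leaves the ring and is drawn triple in the dinitrogen product. The open carbon chain C8, C5, C9, C2 is the other product, a diene: C8-C5 rises to a double bond, C9-C2 rises to a double bond, C5-C9 drops to a single bond. C2 is its methylene end. The one change sits directly on a reacting atom, C8, which loses its bond to N4. In the 3-furyl member the group is a five-membered ring of four carbons and one oxygen, bonded through a ring carbon. In the cyclopentyl member it is a saturated ring of five carbons, bonded through one of them.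

A gap is called only where it is larger than 1.0 kcal/mol; for either member a barrier is the height above the reactant at its lowest located minimum; one set of geometries, from B3LYP-D3(BJ)/def2-SVP, serves both levels; the numbers compared are electronic energies in the gas phase. For the 3-furyl member the barrier at B3LYP-D3(BJ)/def2-SVP is 8.5 kcal/mol, for the cyclopentyl member it is 12.1 kcal/mol: the 3-furyl member has the lower one, by 3.6 kcal/mol. At B3LYP-D3(BJ)/def2-TZVP, the 3-furyl member has a barrier of 7.2 kcal/mol and the cyclopentyl member one of 10.3 kcal/mol; between the two lies a gap of 3.1 kcal/mol, the 3-furyl member being the lower. The change from B3LYP-D3(BJ)/def2-SVP to B3LYP-D3(BJ)/def2-TZVP moves the 3-furyl member's barrier by -1.3 kcal/mol and the cyclopentyl member's by -1.8 kcal/mol; taken as the cyclopentyl member's barrier less the 3-furyl member's, the gap is +3.6 kcal/mol at B3LYP-D3(BJ)/def2-SVP and +3.1 kcal/mol at B3LYP-D3(BJ)/def2-TZVP, a move of 0.5 kcal/mol. For the 315 pairs counted in this class, which 253 reactions make up, by size, the median move is 1.6 kcal/mol for a barrier and 0.3 kcal/mol for a gap, and eight gaps of ten move by 0.7 kcal/mol or less; counted over the 144 pairs whose gap is called at B3LYP-D3(BJ)/def2-SVP: the same order at B3LYP-D3(BJ)/def2-TZVP in 123, the other order in none, too close to call in 21; this pair is among those counted. If a further pair of this class is in question, the gap at B3LYP-D3(BJ)/def2-TZVP is usually found within 0.7 kcal/mol of the gap at B3LYP-D3(BJ)/def2-SVP; the barriers themselves move at least twice as far: 1.6 kcal/mol in the median against 0.3 kcal/mol; none of these numbers says how accurate either level is. This pair's own move of the gap, 0.5 kcal/mol, lies within the 0.7 kcal/mol of eight in ten; the 3-furyl member has the lower barrier at B3LYP-D3(BJ)/def2-SVP and at B3LYP-D3(BJ)/def2-TZVP alike: the order holds.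

How often such an estimate holds was counted on some computed cases of the class; for further cases it may hold less often.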